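Student: When people quote "the barrier" of a reaction, which number do they mean?

Tutor: Begin with the ring of five atoms in which the bonds change, and read it from the reaction as drawn: `Clc1ccc([N:8]=[N+:1]=[N-:4])cc1.c1coc([C:6]#[CH:3])n1>>Clc1ccc(-[n:8]2[n:1][n:4][c:6](-c3ncco3)[cH:3]2)cc1`. The azide brings N8, N1 and N4, and the alkyne brings C3 and C6. N8 carries the chlorophenyl ring, and N8-C3 forms at the terminal carbon of the alkyne. At the other end, N4-C6 closes the new ring at the carbon that carries the alkyne's own ring. As drawn, from left to right, this step is a 1,3-dipolar cycloaddition of an azide to an alkyne.

Take the saddle point on this path. How high does it stand, and what happens to that height when the kind of energy or the level of theory is changed?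

An answer needs a convention. What follows is electronic energy at ωB97M-V/def2-TZVP on geometries from B3LYP-D3(BJ)/def2-SVP in the gas phase, with each barrier counted from the separated molecules, wherever nothing else is named. On that convention the step faces a barrier that comes to 19.4 kcal/mol in electronic energy above the separated molecules at ωB97M-V/def2-TZVP//B3LYP-D3(BJ)/def2-SVP in the gas phase.

Now go through the kinds of energy, one at a time, with the saddle point unchanged. Zero-point energy comes first, with a barrier that comes to 19.9 kcal/mol in electronic energy with zero-point energy above the separated molecules at ωB97M-V/def2-TZVP//B3LYP-D3(BJ)/def2-SVP in the gas phase. Going from electronic energy to electronic energy with zero-point energy at B3LYP-D3(BJ)/def2-SVP in the gas phase moves the barrier, counted from the separated molecules, by 0.5 kcal/mol: the two values count as about the same.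

The enthalpy of activation is the heat taken up at constant pressure in going from the starting molecules to the transition state. For this step the calculation has a barrier that comes to 19.7 kcal/mol in enthalpy above the separated molecules at ωB97M-V/def2-TZVP//B3LYP-D3(BJ)/def2-SVP in the gas phase. Going from electronic energy to enthalpy at B3LYP-D3(BJ)/def2-SVP in the gas phase moves the barrier, counted from the separated molecules, by 0.3 kcal/mol: the two values count as about the same.

Free energy is the next kind, and here the step shows a barrier that comes to 29.9 kcal/mol in free energy (harmonic, 1 atm) above the separated molecules at ωB97M-V/def2-TZVP//B3LYP-D3(BJ)/def2-SVP in the gas phase. Going from electronic energy to free energy (harmonic, 1 atm) at B3LYP-D3(BJ)/def2-SVP in the gas phase raises the barrier, counted from the separated molecules, by 10.5 kcal/mol. Then comes the treatment of the low modes, which leads to a barrier that comes to 32.5 kcal/mol in free energy (low modes after Grimme, 1 atm) above the separated molecules at ωB97M-V/def2-TZVP//B3LYP-D3(BJ)/def2-SVP in the gas phase. The standard state is the last choice, and the harmonic treatment gives a barrier that comes to 28.0 kcal/mol in free energy (harmonic, 1 M) above the separated molecules at ωB97M-V/def2-TZVP//B3LYP-D3(BJ)/def2-SVP in the gas phase. With the low modes treated the other way, the step has a barrier that comes to 30.6 kcal/mol in free energy (low modes after Grimme, 1 M) above the separated molecules at ωB97M-V/def2-TZVP//B3LYP-D3(BJ)/def2-SVP in the gas phase.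

All of these belong to one saddle point, and its geometry stays put for the next question: what does another level of theory make of it? With the saddle point and the minima on both sides kept as optimised at B3LYP-D3(BJ)/def2-SVP, the barrier in electronic energy above the separated molecules in the gas phase comes to 14.3 kcal/mol at B3LYP-D3(BJ)/def2-SVP, 19.5 kcal/mol at M06-2X/6-311+G(d,p), 17.7 kcal/mol at M06-2X/6-31G(d), 16.8 kcal/mol at PBE0-D3(BJ)/def2-TZVP and 19.4 kcal/mol at ωB97M-V/def2-TZVP.

Each of these stands at its own distance from the level of the geometries. With B3LYP-D3(BJ)/def2-SVP as the reference, M06-2X/6-311+G(d,p)//B3LYP-D3(BJ)/def2-SVP gives a barrier, counted from the separated molecules, that is 5.2 kcal/mol higher, in electronic energy in the gas phase. Likewise, with B3LYP-D3(BJ)/def2-SVP as the reference, M06-2X/6-31G(d)//B3LYP-D3(BJ)/def2-SVP gives a barrier, counted from the separated molecules, that is 3.4 kcal/mol higher, in electronic energy in the gas phase. And with B3LYP-D3(BJ)/def2-SVP as the reference, PBE0-D3(BJ)/def2-TZVP//B3LYP-D3(BJ)/def2-SVP gives a barrier, counted from the separated molecules, that is 2.5 kcal/mol higher, in electronic energy in the gas phase.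

Where does the step lead? The step has a -66.0 kcal/mol reaction energy in electronic energy between the minima at the two ends of the path at B3LYP-D3(BJ)/def2-SVP in the gas phase. It also has a -70.1 kcal/mol reaction energy in electronic energy between the minima at the two ends of the path at ωB97M-V/def2-TZVP//B3LYP-D3(BJ)/def2-SVP in the gas phase.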